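What are the barrier of the step `C([CH:1]=[CH2:6])(C#CC#C/C=C\C(CCCCCCC)=O)=O.C[N:8]([CH2:2])C>>[CH2:2]([CH2:6][CH:1]C(C#CC#C/C=C\C(=O)CCCCCCC)=O)[N:8](C)C` and the length of the new bond C6-C2 at the saddle?

On seeing the structures, the forecaster thought that the radical centre C2 would attack the terminal carbon C6 and leave a radical on C1. It expected that radical to be delocalised into the neighbouring carbonyl group. The forecaster reasoned that the nitrogen lone pair would make the radical strongly nucleophilic and easy to oxidise. It reasoned that the ketone and the diynyl chain would make the alkene a strong acceptor. The forecaster judged the polar match to be very good, and it concluded that charge transfer from the radical to the alkene should stabilise the transition state. The unsubstituted terminus C6 should offer easy access to the attacking radical.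

The forecaster reasoned that trading a pi bond for a sigma bond would make the step strongly exothermic. That should hold the transition state early, with a long forming bond. The forecaster expected this outcome even though the amino radical would lose its own stabilisation. For the barrier, one further thought would count. The forecaster pictured the partners lying in contact, held by dispersion and by polar attraction. They would have to loosen those contacts partly at the saddle point, and that cost should raise the barrier.

The drawn structures show one new bond, C6-C2. In the substrate, C1 and C6 carry the terminal double bond beside the carbonyl group, and in the product C6-C1 falls to a single bond. N8 bears two methyl groups and C2 on both sides of the step.

What happens here is an attack of a carbon radical at the methylene carbon of an alkene that bears a carbonyl group.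

Barriers count from the complex of the two partners, as gas-phase electronic energy. The energies and geometries rest on OrbMol v2, which is a neural network potential.

For this step the calculation locates a barrier of 1.6 kcal/mol. The blind forecast of 5.0 kcal/mol for the barrier lies 3.4 kcal/mol over the calculated value. Next comes a reaction energy that comes to -21.1 kcal/mol from start to end of the path. The start is one located arrangement of the partners, in one conformer, which need not be the lowest.

Now the geometry, bond by bond. The former alkene bond shows C6-C1 of length 1.33 Å at the reactant end, a C6-C1 distance of 1.35 Å in the transition structure and a C6-C1 distance of 1.47 Å at the path's product end. Within the radical partner, the optimised structures have N8-C2 at 1.37 Å at the path's start, an N8-C2 distance of 1.36 Å in the transition state and an N8-C2 distance of 1.44 Å at the product end of the path. The new bond comes out with C6-C2 of length 1.56 Å at the path's product end and a C6-C2 distance of 2.57 Å at the transition state. The guess of 2.35 Å for C6-C2 is 0.22 Å shorter than the calculated value. The potential imitates ωB97M-V with def2-TZVPD.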